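`N[O:6][C:4](=[O:7])/[CH:1]=[CH:5]/N`

The drawing puts an amino group and one hydrogen on C5, one end of a carbon-carbon double bond; the other end, C1, bears one hydrogen and the carbonyl carbon C4, and C4 holds the carbonyl oxygen O7 and the oxygen O6, which carries another amino group: `N[O:6][C:4](=[O:7])/[CH:1]=[CH:5]/N>>N[O:6][CH:5](N)[CH:1]=[C:4]=[O:7]`. The steps of one class all share one pattern of changing bonds between the same elements; in this step a carbon-oxygen bond forms, a carbon-oxygen bond breaks, a carbon-carbon single bond becomes a double bond and a carbon-carbon double bond becomes a single bond; the members are steps that start from one molecule, taken from two public data sets and computed anew. The sorting looks at the changing bonds and at which of them share an atom, at nothing beyond in the molecule; the members hold up to 10 non-hydrogen atoms.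

The reactant `N/[CH:5]=[CH:1]/[C:4](=[O:7])[O:6]N` is an open chain that runs from the amino group through C5, C1, C4 and O6 to the amino group on O6, with O7 as the branch on C4. As drawn, the amino group on C5 and the carbonyl carbon C4 lie on opposite sides of the double bond. In the step, O6 passes from C4 to C5 and takes its amino group along. The C5-O6 bond forms and the C4-O6 bond breaks. C1-C5 drops to a single bond, and C4-C1 rises to a double bond. At the saddle point, four of the five labelled atoms form a ring and the other lies outside it. The product `N[O:6][CH:5](N)[CH:1]=[C:4]=[O:7]` is a ketene: C1, C4 and O7 now make up the ketene unit, and C5 bears the amino group, O6, one hydrogen and C1. Reactant and product are isomers: nothing enters and nothing leaves.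

Both barriers are electronic energies in the gas phase, counted from the minimum at the reactant end of the path, on geometries from B3LYP-D3(BJ)/def2-SVP. This step's barrier reads 45.9 kcal/mol at B3LYP-D3(BJ)/def2-SVP and 46.0 kcal/mol at ωB97M-V/def2-TZVP, a move by +0.1 kcal/mol. The 302 steps of its class computed alike show +0.7 kcal/mol in the median for that change, eight of ten between -1.5 kcal/mol and +4.4 kcal/mol: this step lies inside that span. Here the allowance outweighs the class's median move, +0.7 kcal/mol; what carries over to a next step computed alike is the barrier at B3LYP-D3(BJ)/def2-SVP plus the class's median, with an allowance of 3.7 kcal/mol, as an estimate of the barrier at ωB97M-V/def2-TZVP: of the steps counted, eight of ten or more bear that out. Taken as it is, this step's barrier at B3LYP-D3(BJ)/def2-SVP misses the one at ωB97M-V/def2-TZVP by 0.1 kcal/mol; the class's median added gives a sum of 46.6 kcal/mol, 0.6 kcal/mol away: within the allowance; on this step the median added makes the miss larger, not smaller. The 302 steps counted include this step.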